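`[BH3-:8][NH3+:7].COC[C:6](c1ccncc1)=[O:9]>>[BH2:8][NH2:7].COC[C@@H:6](c1ccncc1)[OH:9]`

`[BH3-:8][NH3+:7].COC[C:6](C(OC)OC)=[O:9]>>[BH2:8][NH2:7].COC[C@H:6](C(OC)OC)[OH:9]`

The pair shown is made of two reactions of a single class: each time, from left to right as drawn, a transfer of two hydrogens from an amine borane to a carbonyl group.

Both reactions have the same amine borane on the left-hand side, with B8 bonded to N7, H8 on B8 and H7 on N7. Its partner on that side is in both cases a ketone, in which C6 carries a double bond to O9 and a methoxymethyl group. The right-hand side of both holds two molecules. One contains B8 and N7, each with two hydrogens and neither with a formal charge. The other is a secondary alcohol, in which C6 bears the former H8 and O9 bears the former H7. Two bonds are new, H8-C6 and H7-O9. Two are gone, B8-H8 and H7-N7. C6-O9 drops to a single bond. The one group that is changed is the remaining group on C6. In the 4-pyridyl member it is a pyridine ring, joined through the ring carbon opposite the ring nitrogen. In the dimethoxymethyl member it is a carbon bearing two methoxy groups and a hydrogen. On each side of each reaction, that group stands directly on C6, an atom whose bonds change.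

A difference of 1.0 kcal/mol or less is too close to call; above that, the lower reaction energy is the more negative or less positive one; either member's reaction energy is a difference between the separate, relaxed molecules of the two sides: right-hand side less left-hand side; the four numbers rest on the structures optimised at B3LYP-D3(BJ)/def2-SVP; gas phase and electronic energy are common to the four reaction energies. The 4-pyridyl member has a reaction energy of -22.3 kcal/mol at B3LYP/def2-SVP, the dimethoxymethyl member one of -24.6 kcal/mol: a difference of 2.3 kcal/mol, and the dimethoxymethyl member lies lower. At B3LYP-D3(BJ)/def2-SVP, -21.5 kcal/mol is computed as the reaction energy of the 4-pyridyl member, -25.1 kcal/mol as that of the dimethoxymethyl member; the two differ by 3.6 kcal/mol, with the dimethoxymethyl member the lower. The difference, the dimethoxymethyl member's reaction energy less the 4-pyridyl member's, is what a formal exchange would cost or give: the dimethoxymethyl member's reaction forwards together with the 4-pyridyl member's backwards. On going from B3LYP/def2-SVP to B3LYP-D3(BJ)/def2-SVP the reaction energy of the 4-pyridyl member shifts by +0.8 kcal/mol, the one of the dimethoxymethyl member by -0.5 kcal/mol; the difference reads -2.3 kcal/mol at B3LYP/def2-SVP and -3.6 kcal/mol at B3LYP-D3(BJ)/def2-SVP and so changes by 1.3 kcal/mol. Within the class (275 counted pairs from 255 reactions), this change of level shifts a reaction energy by 0.5 kcal/mol and the difference within a pair by 0.3 kcal/mol, median sizes; in eight pairs out of ten the difference changes by at most 0.6 kcal/mol; ranking is possible at B3LYP/def2-SVP for 204 pairs: at B3LYP-D3(BJ)/def2-SVP the ranking comes out the same in 189, opposite in none, too close to call in 15; this pair is one of the pairs counted for the class. If a pair is a new one of this class, no correction is applied: the difference at B3LYP/def2-SVP is taken over at B3LYP-D3(BJ)/def2-SVP, and eight times out of ten that misses by 0.6 kcal/mol or less; the lower member stays the lower in 189 of 204 pairs that can be ranked; for a single reaction energy the median shift is 0.5 kcal/mol: above a difference's 0.3 kcal/mol, yet under twice that; the accuracy of either level is not what these counts test. In this pair the difference changes by 1.3 kcal/mol, outside the rule's 0.6 kcal/mol; the dimethoxymethyl member stays the lower member, at B3LYP/def2-SVP and at B3LYP-D3(BJ)/def2-SVP.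

How often such an estimate holds was counted on some computed cases of the class; for further cases it may hold less often.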